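`[CH:5]#[CH:8].c1cc(O[BH:3]Oc2ccoc2)co1`

Which groups sit on the reacting atoms? Boron B3 carries the hydrogen H3 and two oxygen atoms, and each oxygen leads on to a furan ring. C5 and C8 are joined by a triple bond, and each bears one hydrogen. The step as drawn is `[CH:5]#[CH:8].c1cc(O[BH:3]Oc2ccoc2)co1>>c1cc(O[B:3](Oc2ccoc2)[CH:5]=[CH2:8])co1`. As drawn, from left to right, this step is a hydroboration of an alkyne by a free monomeric borane, boron and hydrogen adding to one side over four centres. The new bonds are C5-B3 and C8-H3, and B3-H3 breaks.

How hard would this addition be, judging from the structures alone? The forecaster reasoned that the oxygen lone pairs on boron quenched the Lewis acidity of its empty orbital. It argued that the alkyne would have to compete with that donation. The forecaster judged the alkyne a poor nucleophile toward boron. The barrier should therefore stand above that of the parent borane.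

What would the energy balance be? The forecaster reasoned that the new carbon-hydrogen and carbon-boron bonds would be worth more than the lost pi bond and the weak boron-hydrogen bond. It expected the step to run strongly downhill.

How high is the barrier, then? Unless something else is named, an energy here is an electronic energy at ωB97M-V/def2-TZVP on geometries from B3LYP-D3(BJ)/def2-SVP in the gas phase, and a barrier is counted from the separated molecules. The calculation finds a 25.4 kcal/mol barrier in electronic energy above the separated molecules at ωB97M-V/def2-TZVP//B3LYP-D3(BJ)/def2-SVP in the gas phase. The blind forecast of 28.0 kcal/mol for the barrier in electronic energy above the separated molecules at ωB97M-V/def2-TZVP//B3LYP-D3(BJ)/def2-SVP in the gas phase lies 2.6 kcal/mol over the calculated value.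

What becomes of that number when the kind of energy changes? Zero-point energy brings a 26.0 kcal/mol barrier in electronic energy with zero-point energy above the separated molecules at ωB97M-V/def2-TZVP//B3LYP-D3(BJ)/def2-SVP in the gas phase. The enthalpy of activation is the difference in enthalpy between the saddle point and the starting point, and it adds zero-point and thermal energy to the bare electronic energy. The enthalpy count comes to a 25.0 kcal/mol barrier in enthalpy above the separated molecules at ωB97M-V/def2-TZVP//B3LYP-D3(BJ)/def2-SVP in the gas phase. Free energy comes to a 36.4 kcal/mol barrier in free energy (harmonic, 1 atm) above the separated molecules at ωB97M-V/def2-TZVP//B3LYP-D3(BJ)/def2-SVP in the gas phase. Treating the low modes after Grimme gives a 36.5 kcal/mol barrier in free energy (low modes after Grimme, 1 atm) above the separated molecules at ωB97M-V/def2-TZVP//B3LYP-D3(BJ)/def2-SVP in the gas phase. A change of standard state brings a 34.5 kcal/mol barrier in free energy (harmonic, 1 M) above the separated molecules at ωB97M-V/def2-TZVP//B3LYP-D3(BJ)/def2-SVP in the gas phase, and, with Grimme's treatment of the low modes, a 34.6 kcal/mol barrier in free energy (low modes after Grimme, 1 M) above the separated molecules at ωB97M-V/def2-TZVP//B3LYP-D3(BJ)/def2-SVP in the gas phase.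

Where does the count start? So far it has started from the separated molecules. The minimum at the reactant end of the path offers a second zero, the complex of the two partners. From it the calculation has a 29.2 kcal/mol barrier in electronic energy above the complex of the two partners at ωB97M-V/def2-TZVP//B3LYP-D3(BJ)/def2-SVP in the gas phase. In enthalpy the climb comes to a 27.9 kcal/mol barrier in enthalpy above the complex of the two partners at ωB97M-V/def2-TZVP//B3LYP-D3(BJ)/def2-SVP in the gas phase. Free energy gives a 33.1 kcal/mol barrier in free energy (harmonic, 1 atm) above the complex of the two partners at ωB97M-V/def2-TZVP//B3LYP-D3(BJ)/def2-SVP in the gas phase, and the treatment of low modes after Grimme gives a 31.4 kcal/mol barrier in free energy (low modes after Grimme, 1 atm) above the complex of the two partners at ωB97M-V/def2-TZVP//B3LYP-D3(BJ)/def2-SVP in the gas phase.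

How far apart do the two zeros lie? Counted from the complex of the two partners the barrier in electronic energy at B3LYP-D3(BJ)/def2-SVP in the gas phase is 4.8 kcal/mol higher than counted from the separated molecules. One caution: in a basis of this size each partner borrows the other's basis functions once the two are close, which lowers the complex and the transition state by a few kcal/mol against the separated molecules (basis-set superposition).

Where does the step lead? The step has a reaction energy of -50.4 kcal/mol in electronic energy between the separate, relaxed molecules of the two sides at ωB97M-V/def2-TZVP//B3LYP-D3(BJ)/def2-SVP in the gas phase. The blind forecast of -40.0 kcal/mol for the reaction energy in electronic energy between the separate, relaxed molecules of the two sides at ωB97M-V/def2-TZVP//B3LYP-D3(BJ)/def2-SVP in the gas phase lies 10.4 kcal/mol over the calculated value. The path itself has a reaction energy of -46.4 kcal/mol in electronic energy between the minima at the two ends of the path at ωB97M-V/def2-TZVP//B3LYP-D3(BJ)/def2-SVP in the gas phase. The calculation also records a reaction energy of -49.9 kcal/mol in electronic energy between the minima at the two ends of the path at B3LYP-D3(BJ)/def2-SVP in the gas phase.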